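Look first at what sits on the reacting carbons. In the diene `C/[CH:2]=[CH:8]/[CH:4]=[CH:6]/Cl` the terminus C2 carries a methyl group and the other terminus, C6, carries a chlorine. In the partner `N#C/[CH:5]=[CH:1]/Cl` C5 bears the cyano group and C1 a chlorine. Which bonds must appear? C2-C1 forms and C6-C5 forms. C2-C8, C4-C6 and C1-C5 each drop to a single bond, while C8-C4 rises to a double bond. The reacting atoms make a ring of six atoms at the transition state, and its shape is endo. The product is `C[C@H]1C=C[C@@H](Cl)[C@@H](C#N)[C@@H]1Cl`.

What would you say about the climb with the drawings alone? The forecaster reasoned that the cyano group helps the two-carbon partner take up electrons, but it thought that the chlorine on C1 weakens this help. It judged the diene to be a weak giver of electrons, with a small push expected from the methyl group and a mixed effect expected from the chlorine on C6. The forecaster argued that substituents on both termini, and the groups that meet across the two new bonds, should push the barrier above that of an unsubstituted diene with a simple acceptor. For the reaction energy, the forecaster reasoned that trading two pi bonds for two sigma bonds should release much energy, and it expected the four neighbouring substituents on the new ring to take some of that release away.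

Now you need a convention: what follows is electronic energy at ωB97M-V/def2-TZVP on geometries from B3LYP-D3(BJ)/def2-SVP in the gas phase wherever nothing else is named, with each barrier counted from the separated molecules. On that footing the saddle point stands at a barrier of 19.7 kcal/mol in electronic energy above the separated molecules at ωB97M-V/def2-TZVP//B3LYP-D3(BJ)/def2-SVP in the gas phase. As to this height, the blind forecast of 19.5 kcal/mol for the barrier in electronic energy above the separated molecules at ωB97M-V/def2-TZVP//B3LYP-D3(BJ)/def2-SVP in the gas phase lies 0.2 kcal/mol under the calculated value and counts as a hit. The product side comes out as a reaction energy of -45.6 kcal/mol in electronic energy between the separate, relaxed molecules of the two sides at ωB97M-V/def2-TZVP//B3LYP-D3(BJ)/def2-SVP in the gas phase. The blind forecast of -34.0 kcal/mol for the reaction energy in electronic energy between the separate, relaxed molecules of the two sides at ωB97M-V/def2-TZVP//B3LYP-D3(BJ)/def2-SVP in the gas phase lies 11.6 kcal/mol over the calculated value.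

Is that one figure the barrier? It is one of several for the same saddle point. Take the vibrations at rest into account, and going from electronic energy to electronic energy with zero-point energy at B3LYP-D3(BJ)/def2-SVP in the gas phase raises the barrier, counted from the separated molecules, by 1.8 kcal/mol. Step on to thermal terms, and going from electronic energy to enthalpy at B3LYP-D3(BJ)/def2-SVP in the gas phase moves the barrier, counted from the separated molecules, by 0.9 kcal/mol, which counts as about the same. The free energy of activation is the free energy of the transition state minus that of the starting molecules. For this pair the calculation gives a barrier of 35.0 kcal/mol in free energy (harmonic, 1 atm) above the separated molecules at ωB97M-V/def2-TZVP//B3LYP-D3(BJ)/def2-SVP in the gas phase. How are the soft vibrations handled? With the other treatment you get a barrier of 35.5 kcal/mol in free energy (low modes after Grimme, 1 atm) above the separated molecules at ωB97M-V/def2-TZVP//B3LYP-D3(BJ)/def2-SVP in the gas phase. Which standard state do you quote? Change it and keep that treatment of the soft vibrations, and you read a barrier of 33.6 kcal/mol in free energy (low modes after Grimme, 1 M) above the separated molecules at ωB97M-V/def2-TZVP//B3LYP-D3(BJ)/def2-SVP in the gas phase.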